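Take the reaction as drawn for the ethoxy member: `C1C[C:9](=[CH2:2])[C:6]1=[CH2:4].CCOC[CH:8]=[O:5]>>CCOC[C@@H:8]1[CH2:4][C:6]2=[C:9](CC2)[CH2:2][O:5]1`. What sits on or next to the reacting atoms? The diene `[CH2:4]=[C:6]1CC[C:9]1=[CH2:2]` is the same in all four members. Its methylene ends C2 and C4 stand on the ring carbons C9 and C6 of a four-membered ring, and both bear only hydrogen. The other reacting pair is the aldehyde carbon C8 with its oxygen O5. In every member C8 is bonded to one carbon, and that carbon is where the members part. In `CCOC[CH:8]=[O:5]` it bears the ethoxy group, and in `[O:5]=[CH:8]CF` a fluorine. In `COCC[CH:8]=[O:5]` it bears the methoxymethyl group, and in `[O:5]=[CH:8]CC(F)F` the difluoromethyl group. As drawn, the members fall into two pairs. In the ethoxy and fluoro members a heteroatom stands on the carbon next to C8. In the methoxymethyl and difluoromethyl members another carbon stands there, and the oxygen or the fluorines sit on that one.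

Which bonds have to change? C4-C8 forms and C2-O5 forms in the same step. C6-C9 rises to a double bond, C4-C6 and C9-C2 drop to single bonds, and C8-O5 drops to a single bond. The product `CCOC[C@@H]1CC2=C(CC2)CO1` has a six-membered ring holding one oxygen, fused to the four-membered ring.

What could the differing group do to the barrier? The forecaster reasoned that the aldehyde would be the electron-poor partner, and that anything making its carbonyl poorer in electrons should ease the reaction. The forecaster expected that the fluoro member would have the lowest barrier, with the strongest pull closest to the carbonyl. The ethoxy member should come second, its oxygen pulling a little less strongly from the same carbon. The forecaster judged that the pull of the difluoromethyl fluorines would weaken over the extra bond, and that this member should come third. The methoxymethyl member should come fourth, with its single distant ether oxygen doing the least.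

Is that the sequence of the calculation? Before any height is quoted, the convention has to be fixed: unless something else is named, barriers are counted from the separated molecules and given in electronic energy, in the gas phase, at ωB97M-V/def2-TZVP//B3LYP-D3(BJ)/def2-SVP. The members are compared by their exo transition states, and the endo ones are left out. The blind forecast that the barriers would rise in the order the fluoro member, the ethoxy member, the difluoromethyl member and the methoxymethyl member does not hold: in rising order of the barrier in electronic energy above the separated molecules at ωB97M-V/def2-TZVP//B3LYP-D3(BJ)/def2-SVP in the gas phase: the fluoro member, 23.2 kcal/mol, and the difluoromethyl member, 23.9 kcal/mol, about the same; the ethoxy member, 25.5 kcal/mol; the methoxymethyl member, 28.3 kcal/mol. The four values span a range of 5.1 kcal/mol between the lowest and the highest value of the barrier in electronic energy above the separated molecules at ωB97M-V/def2-TZVP//B3LYP-D3(BJ)/def2-SVP in the gas phase in the series.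

What else has to be known about the saddle points? One definition is needed here: bond orders are Wiberg bond orders in the IAO basis and charges are IAO charges, at B3LYP-D3(BJ)/def2-SVP. How far have the new bonds come? The transition state is central in all four members. The optimised structures have lengths of 2.01 Å for C4-C8 and 2.03 Å for C2-O5 at the transition state of the ethoxy member, and lengths of 2.03 Å for C4-C8 and 2.02 Å for C2-O5 at the transition state of the methoxymethyl member. With fluorine in the group they have lengths of 2.00 Å for C4-C8 and 2.06 Å for C2-O5 at the transition state of the fluoro member, and lengths of 2.00 Å for C4-C8 and 2.05 Å for C2-O5 at the transition state of the difluoromethyl member. At the transition state of the fluoro member, C2-O5 is less advanced than C4-C8, and at the transition state of the difluoromethyl member, C4-C8 is further along than C2-O5.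

Does the aldehyde carbon differ in charge from member to member? The oxygen-bearing groups give a charge of 0.16 e on C8 at the transition state of the ethoxy member and a charge of 0.16 e on C8 at the transition state of the methoxymethyl member. The fluorine-bearing groups give a charge of 0.14 e on C8 at the transition state of the fluoro member and a charge of 0.15 e on C8 at the transition state of the difluoromethyl member.

What remains is the energy of the whole step, one member at a time. The step comes to a reaction energy of -24.3 kcal/mol in electronic energy between the separate, relaxed molecules of the two sides at ωB97M-V/def2-TZVP//B3LYP-D3(BJ)/def2-SVP in the gas phase for the ethoxy member. Next stands a reaction energy of -22.1 kcal/mol in electronic energy between the separate, relaxed molecules of the two sides at ωB97M-V/def2-TZVP//B3LYP-D3(BJ)/def2-SVP in the gas phase for the methoxymethyl member. Then there is a reaction energy of -26.2 kcal/mol in electronic energy between the separate, relaxed molecules of the two sides at ωB97M-V/def2-TZVP//B3LYP-D3(BJ)/def2-SVP in the gas phase for the fluoro member. Last comes a reaction energy of -25.2 kcal/mol in electronic energy between the separate, relaxed molecules of the two sides at ωB97M-V/def2-TZVP//B3LYP-D3(BJ)/def2-SVP in the gas phase for the difluoromethyl member.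

Does the reaction energy go along with the barrier here?

Among the four members, in every pair that differs in both, the lower barrier in electronic energy above the separated molecules at ωB97M-V/def2-TZVP//B3LYP-D3(BJ)/def2-SVP in the gas phase goes with the lower reaction energy between the separate, relaxed molecules of the two sides; in one further pair the barrier differs though the reaction energy does not.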